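`C/[CH:4]=[NH+:5]/[CH-:7]C.[CH4:3]`

The forecaster pictured a single motion on first seeing the structures, with H3 going from C3 to C4 as a hydride and the methyl fragment going to C7. Partner A is `C/[CH:4]=[NH+:5]/[CH-:7]C`, which bears C4, N5 and C7, and partner B is `[CH4:3]`, which bears C3 and H3. C4 is the iminium carbon of partner A and C7 its carbanion carbon, both joined to N5. Two bonds form, C7-C3 and C4-H3, and one breaks, C3-H3. In the product, N5 is the nitrogen of a neutral secondary amine, with the former H3 on C4 and C3 on C7.

The forecaster reasoned that methane offered one of the strongest and least polar single bonds. It reasoned that methane had no lone pair or pi system to engage partner A early. The forecaster expected the bond to stretch across the gap between C4 and C7 as partner A gave up its delocalized form. The forecaster thought a strong driving force would leave these costs in the barrier. It assumed that the distortion of the methane bond and the loss of delocalization would come before the new bonds were well formed. The driving force was thought to pull the saddle point toward the reactant side. The forecaster concluded that the transition state would be central. The forecaster expected C3-H3 to be stretched well beyond its normal length and C4-H3 to be partly made, with C7-C3 still long.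

For the energies, the level is ωB97M-V/def2-TZVP//B3LYP-D3(BJ)/def2-SVP in the gas phase and the energies are given in electronic energy, unless something else is named; a barrier is counted from the separated molecules. The calculation gives a barrier in electronic energy above the separated molecules at ωB97M-V/def2-TZVP//B3LYP-D3(BJ)/def2-SVP in the gas phase that comes to 34.9 kcal/mol. The blind forecast of 39.0 kcal/mol for the barrier in electronic energy above the separated molecules at ωB97M-V/def2-TZVP//B3LYP-D3(BJ)/def2-SVP in the gas phase lies 4.1 kcal/mol over the calculated value. Of the two frontier pairings, the gap from the HOMO of partner B to the LUMO of partner A at B3LYP-D3(BJ)/def2-SVP, 10.9 eV, is larger than the gap from the HOMO of partner A to the LUMO of partner B at B3LYP-D3(BJ)/def2-SVP, 5.8 eV.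

Turning to the geometry, the path has a single stage, and the reacting atoms form a ring of five atoms at the transition state. The breaking bond starts with C3-H3 at 1.10 Å at the reactant end of the path and reaches C3-H3 at 1.48 Å at the transition state. The forecast of 1.48 Å for C3-H3 is exactly the calculated value and counts as a hit. Along the path, the bond from H3 to its new carbon runs through C4-H3 at 1.36 Å to C4-H3 at 1.11 Å at the product end of the path. The blind forecast of 1.34 Å for C4-H3 at the transition state is 0.02 Å shorter than the calculated value and counts as a hit. The new carbon-carbon link has C7-C3 at 2.51 Å, and then C7-C3 at 1.54 Å at the product end of the path.

By bond order is meant the Wiberg bond order in the IAO basis, by charge the IAO charge, at B3LYP-D3(BJ)/def2-SVP. The three bonds around the migrating hydrogen and the new link carry a C4-H3 bond order of 0.52 at the transition state, a C3-H3 bond order of 0.44 and a C7-C3 bond order of 0.34. C4-H3 is further along than C7-C3 at the transition state. Within the former partner A, the saddle point has a C7-N5 bond order of 1.37 at the transition state and a C4-N5 bond order of 1.10. One carbon end of partner A carries a charge of -0.20 e on C7 at the reactant end of the path and a charge of -0.04 e on C7 at the transition state. The other carbon end has a charge of -0.21 e on C4 at the reactant end of the path and a charge of -0.17 e on C4 at the transition state.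

Bond by bond, C7-C3 has made 34% of its change in bond order, while C4-H3 has made 55% of its change in bond order and C3-H3 has made 55% of its change in bond order. The three forming and breaking bonds have made 48% of their change in bond order on average, with a synchronicity of 0.85 at the transition state. On the look of the saddle point, the blind forecast that the transition state would be central holds: the saddle point is central.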